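Which groups sit on the reacting atoms of the molecule on the left, `CC(=O)[N:1]=[S@:4](c1cccnc1)[CH2:7][C:8](C)=[CH2:9]`? N1 carries an acetyl group and is joined to S4 by a double bond. S4 bears a pyridine ring, bound through a ring carbon, and the methylene carbon C7. C7 is bonded to C8, which carries a methyl group and a double bond to the terminal methylene carbon C9. S4 is drawn with a defined configuration.

And the molecule on the right, `CC(=O)[N:1]([CH2:9][C:8](C)=[CH2:7])[S:4]c1cccnc1`? N1 has three single bonds: to the acetyl carbon, to S4 and to the methylene carbon C9. S4 has two neighbours, N1 and the pyridine ring. C9 is bonded to C8, which carries the methyl group and a double bond to the terminal methylene carbon C7. No configuration is marked at S4 on this side.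

The step drawn here, read from left to right, is a [2,3] rearrangement of an allyl sulfilimine to an N-allyl sulfenamide.

Which bonds differ between the two sides? C9-N1 is the new bond, joining the alkene end to nitrogen. C7-S4 breaks. C8-C7 rises to a double bond, and C9-C8 drops to a single bond. The link between sulfur and nitrogen is drawn double on the left and single on the right.

Where do the two reacting ends lie in the left-hand molecule? N1, S4, C7, C8 and C9 form an unbranched chain of five atoms, and N1 and C9 stand at its two ends.

The energies are electronic, in the gas phase; one set of geometries, optimised at B3LYP-D3(BJ)/def2-SVP, serves both levels; reaction energies are differences between the reactant and the product, each at its lowest located minimum. This step's reaction energy is -31.8 kcal/mol at B3LYP-D3(BJ)/def2-SVP and -22.7 kcal/mol at B3LYP-D3(BJ)/def2-TZVP, a shift of +9.1 kcal/mol. In this class, with 70 steps counted, the median shift is +8.7 kcal/mol, with eight of ten between +7.9 kcal/mol and +9.6 kcal/mol; this step is among those counted and lies inside that span. For a further step of this class, its reaction energy at B3LYP-D3(BJ)/def2-SVP plus 8.7 kcal/mol stands for the one at B3LYP-D3(BJ)/def2-TZVP, usually to within 0.9 kcal/mol (how far that span reaches from its median); that margin is on the change of level alone. For this step the rule yields -31.8 kcal/mol plus 8.7 kcal/mol, that is -23.1 kcal/mol, where B3LYP-D3(BJ)/def2-TZVP gives -22.7 kcal/mol; the two values lie 0.4 kcal/mol apart, inside the margin; the rule aside, 9.1 kcal/mol separates the value at B3LYP-D3(BJ)/def2-SVP from the value at B3LYP-D3(BJ)/def2-TZVP.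

How often such an estimate holds was counted on some computed cases of the class; for further cases it may hold less often.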